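`C[C:3](=O)[CH:2](N)/[C:9](C)=[CH:7]\O`

Look at the structures as drawn and start with what sits on the reacting atoms. C2 carries an amino group and is bonded to two further carbons: C3, the carbonyl carbon of an acetyl group, and C9. C9 carries a methyl group and is double-bonded to C7, and C7 carries a hydroxyl group. The step you have in front of you is `C[C:3](=O)[CH:2](N)/[C:9](C)=[CH:7]\O>>C[C:3](=O)[CH:7](O)/[C:9](C)=[CH:2]/N`.

What changes when you compare the two sides? The acetyl group has moved from one end of the three-carbon unit to the other. C3-C2 breaks and C7-C3 forms. C9-C2 rises to a double bond, and C7-C9 drops to a single bond. The amino group stays on C2 and the hydroxyl group stays on C7. C9 stays bonded to both of them and keeps its methyl group, and C3 keeps its methyl group and its oxygen. So on the right-hand side C7 bears the acetyl and hydroxyl groups, while C2 sits in the double bond with its amino group. In the calculation the reacting atoms form a ring of four atoms at the transition state.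

What can you say from the drawings alone? Let a forecaster go first, with no numbers in hand. The forecaster reasoned that a shift of this kind would be electronically awkward. It reasoned that a stretching C3-C2 would leave positive charge at C2, and that the amino lone pair should stabilize that charge. The forecaster expected the departing acetyl fragment to take up carbanion character in its carbonyl. From this ion-pair picture it concluded that C3-C2 would change before C7-C3. The forecaster pictured a flat stretch of path behind the transition state where the acetyl fragment would slide across to C7. So it expected the path to run in two stages. The forecaster judged reactant and product to be closely matched in their bonding, so it expected the transition state near the middle of the path. The forecaster expected a costly climb, since partial charge separation in a migration of this kind should demand energy even with donor stabilization.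

Now follow the path itself. The level is B3LYP-D3(BJ)/def2-SVP in the gas phase and the energies are given in electronic energy, unless something else is named; a barrier is counted from the minimum at the reactant end of the path. By bond order is meant the Wiberg bond order in the IAO basis, by charge the IAO charge. Keep your eyes on two bonds, C3-C2 and C7-C3, as you walk from the reactant end toward the product end.

What do those two bonds look like on the climb? 25% into the stretch of the path in which the bonds change, the electronic energy at B3LYP-D3(BJ)/def2-SVP in the gas phase stands at 43.6 kcal/mol above the minimum at the reactant end of the path; C7-C3 is 2.36 Å long (bond order 0.15), C3-C2 is 1.81 Å long (0.68).

Next, go to the top of the climb. Where does it lie? The transition state lies at 47% of the stretch of the path in which the bonds change. On that placing, the blind forecast that the transition state would be central holds: judged by how far the bond changes have come, the transition state is central.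

How high is this summit? The calculation gives a barrier in electronic energy above the minimum at the reactant end of the path at B3LYP-D3(BJ)/def2-SVP in the gas phase that comes to 58.2 kcal/mol. Right beside it stands a barrier in electronic energy above the minimum at the reactant end of the path at ωB97M-V/def2-TZVP//B3LYP-D3(BJ)/def2-SVP in the gas phase that comes to 62.2 kcal/mol. The blind forecast of 42.0 kcal/mol for the barrier in electronic energy above the minimum at the reactant end of the path at B3LYP-D3(BJ)/def2-SVP in the gas phase came out 16.2 kcal/mol too low.

Do the two bonds change together or one after the other? At the transition state, C3-C2 is further along than C7-C3. C3-C2 reaches half of its change at 40% of the stretch of the path in which the bonds change, and C7-C3 reaches half of its change at 55% of that stretch. Turning to the sequence, the blind forecast that C3-C2 would change before C7-C3 along the path has the numbers leaning its way: they put C3-C2 ahead, though not by enough on every measure for a firm call.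

Then the shape of the path as a whole: the forecast that the path would run in two stages does not hold: the path has a single stage.

What do you look at past the summit? The same two bonds. 74% into the stretch of the path in which the bonds change, the electronic energy at B3LYP-D3(BJ)/def2-SVP in the gas phase stands at 42.1 kcal/mol above the minimum at the reactant end of the path; C7-C3 is 1.85 Å long (bond order 0.70), C3-C2 is 2.33 Å long (0.13). At 74% of that stretch the path is not yet at its end: the energy there lies 45.2 kcal/mol above the minimum at the product end of the path. The step as a whole has a reaction energy of -3.1 kcal/mol in electronic energy between the minima at the two ends of the path at B3LYP-D3(BJ)/def2-SVP in the gas phase.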